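Take the bonds that have to be made and broken in this reaction: `CC(C)(C)[C@:7]1([N+:5](=[O:1])[O-:6])CCC[CH2:9]1>>CC(C)(C)[C:7]1=[CH:9]CCC1.[N:5](=[O:1])[OH:6]`. H9-O6 forms, H9-C9 breaks and C7-N5 breaks. The step drawn here, read from left to right, is a five-centre loss of nitrous acid from a nitroalkane.

Who is who on the left? The one reactant is a saturated five-membered carbon ring, and the two neighbouring ring atoms C7 and C9 carry the whole story. What sits on C7? A tert-butyl group and the nitro group, whose nitrogen is N5; its other two bonds are ring bonds, one of them to C9. C7 bears no hydrogen at all. And what sits on C9? Two hydrogens, H9 among them, plus a bond to C7 and a bond to a ring methylene. Now look at the nitro group as drawn: N5 has a formal positive charge, O1 is doubly bonded to it, and O6 is singly bonded to it with a formal negative charge. Which oxygen takes the hydrogen? O6, the one with the negative charge, and H9 comes to it from C9. The nitrogen leaves the neighbouring ring carbon in the same step, and C9-C7 rises to a double bond. The tert-butyl group and the other three ring methylenes stand the same on both sides. What do you have on the right? Two molecules: a cyclopentene whose new double bond joins C7, still bearing the tert-butyl group, to C9, now bearing one hydrogen; and nitrous acid, with N5 neutral and the former H9 on O6.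

Counted from the reactant at its lowest located minimum: electronic energies, gas phase, geometries from B3LYP-D3(BJ)/def2-SVP throughout. This step's barrier is 36.8 kcal/mol at B3LYP-D3(BJ)/def2-SVP and 34.1 kcal/mol at B3LYP-D3(BJ)/def2-TZVP: it moves by -2.7 kcal/mol. Eight of ten of the 37 steps of its class computed alike show a move between -2.1 kcal/mol and -0.6 kcal/mol, with a median of -1.2 kcal/mol: this step lies under the lower end of that span. In eight of ten or more of these steps the class's median, added to the barrier at B3LYP-D3(BJ)/def2-SVP, gave the barrier at B3LYP-D3(BJ)/def2-TZVP to within 0.9 kcal/mol: on a next step of the class computed alike allow for that much. For this step the sum did not come within the allowance: 35.6 kcal/mol, 1.5 kcal/mol from its barrier at B3LYP-D3(BJ)/def2-TZVP; taken as it is, the barrier at B3LYP-D3(BJ)/def2-SVP misses that at B3LYP-D3(BJ)/def2-TZVP by 2.7 kcal/mol; this step is one of the 37 steps counted.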